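`CC(C)(C)C1([S@@H+:2][SiH2-:3])CC1>>CC(C)(C)C1([S:2][SiH3:3])CC1`

`Brc1ccc(C2([S@H+:2][SiH2-:3])CC2)cc1>>Brc1ccc(C2([S:2][SiH3:3])CC2)cc1`

The two reactions drawn here belong to one class: read from left to right, each is a shift of a hydrogen from sulfur to silicon in the Lewis adduct of a silylene with a single thiol molecule, the second half of the insertion into the S-H bond, computed in the gas phase.

The single change between the two structures is one group on the ring: a tert-butyl group in the tert-butyl member, a 4-bromophenyl group in the 4-bromophenyl member. In the tert-butyl member this group is joined through its central carbon, which carries three methyl groups; in the 4-bromophenyl member it is joined through a carbon of a benzene ring that has bromine in the para position. Each reactant is built on a ring of three carbon atoms. One ring carbon bears both the changed group and the sulfur atom S2, and the other two ring carbons are methylene groups. S2 is bonded to that ring carbon, to the silicon atom Si3 and to the hydrogen H2, and it carries a formal positive charge. Si3 holds two further hydrogens and a formal negative charge. In both reactions S2-H2 breaks and Si3-H2 forms. The changed group stands on neither S2 nor Si3: it sits on the ring carbon next to S2, an atom with no bond that forms or breaks. Each product is neutral as drawn: S2 has two bonds, to the ring carbon and to Si3, and Si3 carries three hydrogens, the former H2 among them.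

All barriers here are electronic energies from one level, B3LYP-D3(BJ)/def2-SVP; for either member a barrier is the height above the reactant at its lowest located minimum; each structure is the one optimised in the gas phase, with the solvent model added by a single-point calculation; at 1.0 kcal/mol or less a gap counts as too close to call. In the gas phase the barrier is 17.5 kcal/mol for the tert-butyl member and 15.2 kcal/mol for the 4-bromophenyl member; the 4-bromophenyl member's is the lower by 2.3 kcal/mol. In a conductor-like polarizable continuum model of toluene the calculation gives 19.4 kcal/mol for the tert-butyl member and 17.3 kcal/mol for the 4-bromophenyl member; the gap is 2.1 kcal/mol, and the lower barrier is the 4-bromophenyl member's. The change from the gas phase to the conductor-like model of toluene moves the tert-butyl member's barrier by +1.9 kcal/mol and the 4-bromophenyl member's by +2.1 kcal/mol: the gap (the 4-bromophenyl member's barrier less the tert-butyl member's) goes from -2.3 kcal/mol to -2.1 kcal/mol and so moves by 0.2 kcal/mol. Taking the counted pairs of the class together, 123 pairs of 117 reactions, the same change of medium moves a barrier by 2.1 kcal/mol in the median and a pair's gap by 0.2 kcal/mol, sizes without sign; eight of ten gaps move by 0.4 kcal/mol or less; taken over the 50 pairs whose gap is called in the gas phase: the same order in the conductor-like model of toluene in 43, the other order in none, too close to call in 7; this pair is one of those counted. Should a further pair of this class come up, what the gap is in the gas phase serves as the estimate in the conductor-like model of toluene, and eight of ten stay within 0.4 kcal/mol of that; the barriers themselves move at least twice as far: 2.1 kcal/mol in the median against 0.2 kcal/mol; these numbers are on the change of medium alone, not on how true the continuum model is. With 0.2 kcal/mol, the move of this pair's gap lies within the allowance of 0.4 kcal/mol; the order of the two holds, with the 4-bromophenyl member the lower in the gas phase as in the conductor-like model of toluene.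

How often such an estimate holds was counted on some computed cases of the class; for further cases it may hold less often.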